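Let us begin with what the forecaster had on the board: the two structures, the bonds that change, the level and the medium, and none of what the calculation returned. Partner A is `[CH2:8]=[NH+:9][CH-:2]O`, which bears C2, C8 and N9, and partner B is `C[CH2:4]C`, which bears C4 and H4. As drawn, C2 carries the hydroxyl group and the formal negative charge, N9 carries the formal positive charge, and C8 is the methylene end, double-bonded to N9. C4 is the central carbon of partner B, with two methyl groups on it. C2-C4 and C8-H4 form, C4-H4 breaks, and C8-N9 drops to a single bond.

Now we follow the forecaster. The forecaster reasoned that the carbon-hydrogen bond of an unactivated alkane would be costly to break. It argued that partner A would bring no strong polarizing substituents, and that the hydroxyl group on C2 would do little to help. The two methyl groups on C4 should lower the cost somewhat compared with a primary carbon. Two new sigma bonds should make the step release energy overall, and that should keep the transition state from lying very late. From these costs the forecaster inferred a single figure for the barrier. H4 should sit roughly midway between C4 and C8, and it should stay slightly closer to C4, the carbon losing it. The forecaster reasoned that C4 would still hold H4 fairly tightly. The mix of partly broken and partly formed bonds should place the transition state in the central region of the path.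

We turn now to the calculation, and first to the height of the climb. Energies are given in electronic energy at M06-2X/def2-TZVP//B3LYP-D3(BJ)/def2-SVP in the gas phase, unless something else is named, and a barrier is counted from the separated molecules. As for the course of the step, the path runs in one stage. To see what the climb is made of, we pull the two partners apart at the saddle point and cost each one. The 24.0 kcal/mol of electronic energy to distort partner A, the 32.5 kcal/mol of electronic energy to distort partner B and the electronic interaction energy of -29.8 kcal/mol between them add up to the barrier of 26.7 kcal/mol in electronic energy above the separated molecules at B3LYP-D3(BJ)/def2-SVP in the gas phase. The electronic distortion energy of partner B at B3LYP-D3(BJ)/def2-SVP in the gas phase, 32.5 kcal/mol, is larger than that of partner A, 24.0 kcal/mol. The figure we carry forward from these structures is a 31.4 kcal/mol barrier in electronic energy above the separated molecules at M06-2X/def2-TZVP//B3LYP-D3(BJ)/def2-SVP in the gas phase. The blind forecast of 40.0 kcal/mol for the barrier in electronic energy above the separated molecules at M06-2X/def2-TZVP//B3LYP-D3(BJ)/def2-SVP in the gas phase was 8.6 kcal/mol too high.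

Next, the hydrogen in flight. Partner B starts out with a C4-H4 distance of 1.10 Å at the reactant end of the path. The saddle point has a C4-H4 distance of 1.43 Å at the transition state. The forecast of 1.35 Å for C4-H4 was 0.08 Å too short, which counts as a hit. On the receiving side, the optimised structure has a C8-H4 distance of 1.38 Å. The forecast of 1.40 Å for C8-H4 was 0.02 Å too long, which counts as a hit. Side by side, C4-H4 at the transition state, 1.43 Å, is longer than C8-H4, 1.38 Å. For the bond between the two carbons, we write down a C2-C4 distance of 2.57 Å at the transition state, and beside it a C2-C4 distance of 1.55 Å at the product end of the path.

We need one convention for the remaining numbers: charges are IAO charges and bond orders are Wiberg bond orders in the IAO basis, at B3LYP-D3(BJ)/def2-SVP. On the frontier orbitals, the gap from the HOMO of partner B to the LUMO of partner A at B3LYP-D3(BJ)/def2-SVP, 9.1 eV, is larger than the gap from the HOMO of partner A to the LUMO of partner B at B3LYP-D3(BJ)/def2-SVP, 5.6 eV. Between the partners, partner A has given up 0.15 e of charge at the transition state, and partner B has taken up 0.15 e of charge at the transition state. Now the three bonds that form and break. For the bond between the carbons, C2-C4 stands at 28% of its change in bond order at the transition state. For the two bonds to the hydrogen, C8-H4 stands at 53% of its change in bond order, and C4-H4 stands at 52% of its change in bond order. Along the path C8-H4 and C4-H4 change together. On average the three forming and breaking bonds stand at 44% of their change in bond order at the transition state. The blind forecast that the transition state would be central holds: this is a central transition state.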